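At the reactant end of the path no bond has started to change, and all the atoms belong to one molecule. The step, with labels on its reacting atoms, is `N#Cc1ccc(-c2ccccc2[C:5]2=[CH:8][C:9](=[O:3])[C:2](=[O:10])[O:1]2)cc1>>N#Cc1ccc(-c2ccccc2[C:5]([CH:8]=[C:9]=[O:3])=[O:1])cc1.[C-:2]#[O+:10]`. The step drawn here, read from left to right, is a loss of carbon monoxide from a furan-2,3-dione to an alpha-oxoketene.

What does the reactant hold? The reactant `N#Cc1ccc(-c2ccccc2[C:5]2=[CH:8][C:9](=[O:3])[C:2](=[O:10])[O:1]2)cc1` has a five-membered ring made of O1, C2, C9, C8 and C5. O1 is the ring oxygen, bonded to C2 and to C5. C2 carries O10 as a carbonyl oxygen. Its ring neighbour C9 carries O3 as a carbonyl oxygen too, and the ring therefore has two adjacent carbonyl groups. C5 and C8 are joined by a carbon-carbon double bond.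

What stands on these atoms? C8 bears one hydrogen. C5 bears a phenyl ring. The ortho position of that phenyl ring carries a second phenyl ring, and this second ring has a cyano group para to the link between the two rings. C2 and C9 bear no substituent: their bonds go to ring neighbours and to their carbonyl oxygens.

Which bonds break? Two bonds break, O1-C2 and C2-C9. Both of them run from C2, the atom between the ring oxygen and the second carbonyl carbon. No new bond forms between atoms that were apart in the reactant.

What becomes of C2? Of its three neighbours in the ring structure, O10 alone remains. C2-O10 rises to a triple bond, and C2 and O10 leave as carbon monoxide, `[C-]#[O+]`.

What becomes of the remaining atoms? The ring is open now, and the alpha-oxoketene `N#Cc1ccc(-c2ccccc2[C:5](=[O:1])[CH:8]=[C:9]=[O:3])cc1` is an open chain running from the phenyl ring through C5, C8 and C9 to O3. O1-C5 rises to a double bond, and O1 is now the oxygen of a ketone at C5. C8-C5 drops to a single bond. C9-C8 rises to a double bond. C9 and O3 are drawn with a double bond on both sides of the reaction, and C8, C9 and O3 make up the ketene group. The hydrogen on C8 and the phenyl ring on C5 are in place at both ends of the path.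

A bond's progress is the share made of its change in Wiberg bond order from end to end of the path; the energies, electronic, in the gas phase, at B3LYP-D3(BJ)/def2-SVP, count from the minimum at the reactant end of the path. 27.4 kcal/mol is the barrier, +17.3 kcal/mol the reaction energy. At the saddle point O1-C2 measures 2.07 Å (bond order 0.25) and C2-C9 measures 2.07 Å (bond order 0.37). There the two breaking bonds have come 67% of their way on the mean; in its class, 158 steps computed alike, the median is 69% and eight of ten lie between 65% and 74%: this step lies inside that span. Cut in two at their median reaction energy, +18.8 kcal/mol, these steps part so: the less uphill half has its saddle points at a median of 67%, the other half at 72%: in this class the bonds have come less far at the saddle points of the less uphill steps; this step is of the less uphill half. Beside two other classes computed alike, from the most downhill on, each with its median reaction energy and the median of how far the bonds have come at its saddle points: 120 steps of the kind an epoxidation of an alkene by a peracid (the Prilezhaev reaction): -52.6 kcal/mol, 28%; 299 steps of the kind a 1,3-dipolar cycloaddition of a sulfine (a thiocarbonyl oxide) to an alkene: -30.6 kcal/mol, 37%; this step's own class, 158 steps: +18.8 kcal/mol, 69%. Over the steps of this step's class the bond in O1-C2's place is the further along at the saddle point in 78 of every 100, the one in C2-C9's place in 0; in 22 the two are level or no call can be made; in this step O1-C2 is the further along. In this step's class the bonds have come within 5 points of the class's median in eight of ten or more of the steps: so much to allow for on a next step of the class; less far the less uphill that next step is. At the more reliable ωB97M-V/def2-TZVP the median reaction energy for the 1,3-dipolar cycloaddition of a sulfine to an alkene would be about -27 kcal/mol in place of -30.6 kcal/mol.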